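`N#C[C:4]([CH:7]=[CH2:6])=[CH2:3].C1CC1[CH:2]=[O:5]`

The ring in which the bonds change has six atoms: C3, C4, C7 and C6 from one molecule, C2 and O5 from the other, and the transition state that contains this ring is endo. The four carbons belong to `[CH2:6]=[CH:7][C:4](=[CH2:3])C#N`, an open-chain conjugated diene with one double bond between C3 and C4 and the other between C7 and C6. C3 and C6 are its two methylene ends. The inner carbon C4 carries a cyano group, and the neighbouring inner carbon C7 carries one hydrogen. The other molecule is `[O:5]=[CH:2]C1CC1`, cyclopropanecarbaldehyde, which contributes its carbonyl group, C2 and O5. C2 carries one hydrogen and a cyclopropyl group, attached through one carbon of the three-membered ring. With labels on the reacting atoms, the reaction reads `N#C[C:4]([CH:7]=[CH2:6])=[CH2:3].C1CC1[CH:2]=[O:5]>>N#C[C:4]1=[CH:7][CH2:6][O:5][C@H:2](C2CC2)[CH2:3]1`.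

Two new bonds join the molecules. C3-C2 forms between the methylene end beside the cyano-bearing carbon and the carbonyl carbon. C6-O5 forms between the other methylene end and the carbonyl oxygen. In the same step, C3-C4 drops to a single bond, C7-C6 drops to a single bond, C2-O5 drops to a single bond, and C4-C7 rises to a double bond.

The product is `N#C[C:4]1=[CH:7][CH2:6][O:5][C@H:2](C2CC2)[CH2:3]1`, a six-membered ring of five carbons and one oxygen. Read around the ring, its atoms run O5, C2, C3, C4, C7, C6 and back to O5. The cyano group remains on C4, which is now a ring carbon of the double bond to C7. The cyclopropyl group remains on C2, next to the ring oxygen O5, and C2 is a stereocentre as drawn. C3 is a ring methylene between C2 and C4, and C6 is a ring methylene between C7 and O5.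

As drawn, this reaction is a hetero-Diels-Alder reaction of a diene with a heterodienophile; a card of that class is counted over 30 such reactions that we have computed ourselves, each with a path that joins its two ends; all of them pair a 2-substituted open-chain diene with an aliphatic aldehyde. The level is ωB97M-V/def2-TZVP//B3LYP-D3(BJ)/def2-SVP in the gas phase, the energies are electronic, and a barrier counts from the separated molecules. Eight of ten barriers of the card lie between 19.1 kcal/mol and 29.4 kcal/mol; the median is 27.0 kcal/mol. The card's test on itself: each member is left out in turn and given the median of the others; the mean absolute error is 2.6 kcal/mol, and 60% of the estimates lie within two kcal/mol. Made without this reaction, the estimate is 27.0 kcal/mol. Calculated, the barrier is 28.3 kcal/mol. Against the card's middle eight tenths this barrier lies inside the span. At 1.3 kcal/mol too low, the estimate's miss is smaller than the card's mean error of 2.6 kcal/mol. At the saddle point, for C3-C2 the card's middle eight tenths run from 2.03 Å to 2.10 Å, the card's estimate is 2.06 Å, the calculated length 2.06 Å; for C6-O5 the card's middle eight tenths run from 1.95 Å to 2.04 Å, the card's estimate is 2.00 Å, the calculated length 1.98 Å. By how far its bonds have changed, this is a central transition state.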